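The forecaster could see the two drawn molecules, the product, the bonds that change, and the level and medium that were asked for; it could see no energy, no length and no bond order of the calculation. The structures themselves say this much: partner A is `N#CC[N:5]=[N+:9]=[N-:6]`, which bears N5, N6 and N9, and partner B is `C/[CH:8]=[CH:3]\OC`, which bears C3 and C8. In partner A the three nitrogen atoms stand in a row, N5 bonded to N9 and N9 to N6, and N5 carries the cyanomethyl group while N6 is the free end. In partner B the double bond joins C3, which carries the methoxy group, to C8, which carries the methyl group, and the two groups stand on the same side of the double bond. In the product, `CO[C@@H:3]1[C@H:8](C)[N:6]=[N:9][N:5]1CC#N`, N5-C3 is a new bond and N6-C8 is a new bond, so a five-membered ring closes that holds all three nitrogen atoms and both carbon atoms. No bond of either partner is broken outright on the way.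

From these structures the forecaster reasoned that both new bonds would close in a single transition state. It reasoned that the methoxy group should push electron density onto C8, so that C8 would be the nucleophilic end of the double bond. The forecaster thought that the cyanomethyl group should draw density away from the nitrogen chain, so that N6 would be the better electrophile. The contact of N6 with C8 was therefore expected to be the stronger one, and N6-C8 was expected to be clearly shorter at the saddle point than N5-C3. For the barrier, the forecaster argued that partner A would have to bend and that partner B would have to pyramidalise before the new bonds could pay anything back. It reasoned that the pairing of the two partners should ease this cost somewhat, while the methyl group would add a small cost of its own. As to the look of the saddle point, the forecaster judged that the forming bonds would still be stretched beyond their final lengths, that the partners would already be distorted, and that the step should release energy. The forecaster concluded from this that the transition state would be central.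

Geometry comes first. At the optimised saddle point the reacting atoms form a ring of five atoms, and the vibrational analysis shows a single imaginary frequency of 305i cm-1. The bond to the substituted nitrogen is found with N5-C3 at 2.36 Å at the transition state. The forecast of 2.40 Å for N5-C3 is 0.04 Å longer than the calculated value and counts as a hit. The bond from the free end of partner A appears with N6-C8 at 1.97 Å. On that second distance, the forecast of 2.05 Å for N6-C8 is 0.08 Å longer than the calculated value and counts as a hit.

The next question is how high the saddle point lies, and for it a convention is needed: barriers are counted from the separated molecules; unless something else is named they are given in electronic energy with zero-point energy, in the gas phase, at ωB97M-V/def2-TZVP//B3LYP-D3(BJ)/def2-SVP. Splitting the climb into the cost of deforming each partner and the return from their contact, the calculation finds that the 26.4 kcal/mol of electronic energy to distort partner A, the 8.3 kcal/mol of electronic energy to distort partner B and the electronic interaction energy of -25.7 kcal/mol between them add up to the barrier of 9.0 kcal/mol in electronic energy above the separated molecules at B3LYP-D3(BJ)/def2-SVP in the gas phase. The choice of functional and basis set on fixed structures matters as well: keeping the structures of the saddle point and of the minima on both sides as B3LYP-D3(BJ)/def2-SVP gave them, the barrier in electronic energy with zero-point energy above the separated molecules in the gas phase is 10.1 kcal/mol at B3LYP-D3(BJ)/def2-SVP, 14.1 kcal/mol at B3LYP-D3(BJ)/def2-TZVP, 15.5 kcal/mol at M06-2X/6-311+G(d,p), 13.4 kcal/mol at PBE0-D3(BJ)/def2-TZVP and 16.9 kcal/mol at ωB97M-V/def2-TZVP. For the height of the climb, the blind forecast of 19.5 kcal/mol for the barrier in electronic energy with zero-point energy above the separated molecules at ωB97M-V/def2-TZVP//B3LYP-D3(BJ)/def2-SVP in the gas phase lies 2.6 kcal/mol over the calculated value.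

What remains is how far the bonds have come at the saddle point. Here by bond order is meant the Wiberg bond order in the IAO basis, by charge the IAO charge, at B3LYP-D3(BJ)/def2-SVP. The electronic structure at that point has an N6-C8 bond order of 0.46 at the transition state and an N5-C3 bond order of 0.21. N6-C8 has covered 47% of the way to its product bond order, and N5-C3 has covered 22% of the way to its product bond order. Over both bonds, the two forming bonds have made 34% of their change in bond order on average. Concerning the place of the saddle point along the path, the blind forecast that the transition state would be central does not hold: the saddle point is early.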